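Which bonds change in this step when I read it from the structures, and what does the calculation give for its barrier?

Start from the drawing: `N#Cc1cccc(-c2cccc([C:7]3=[CH:4][C:8](=[O:6])[C:9](=[O:2])[O:10]3)c2)c1>>N#Cc1cccc(-c2cccc([C:7]([CH:4]=[C:8]=[O:6])=[O:10])c2)c1.[C-:9]#[O+:2]`. As drawn, from left to right, this step is a loss of carbon monoxide from a furan-2,3-dione to an alpha-oxoketene.

Look at what sits on the reacting atoms. C7 carries a benzene ring, and that ring has at its meta position a second benzene ring, with a cyano group meta to the link between the two. C4 carries one hydrogen. C8 carries the carbonyl oxygen O6 and C9 carries the carbonyl oxygen O2, and these two carbonyl carbons are bonded to each other. O10 is the ring oxygen, bonded to both C9 and C7; C9, O2 and O10 make up a cyclic ester. The ring has five atoms, C7, C4, C8, C9 and O10, and C4-C7 is the double bond inside it.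

Two bonds break, O10-C9 and C9-C8, and both belong to C9. C9 leaves with O2 as carbon monoxide, in which C9-O2 is drawn as a triple bond, with a formal negative charge on C9 and a formal positive charge on O2. In the open chain, O10-C7 rises to a double bond, the carbonyl of a ketone at C7. C4-C7 drops to a single bond. C8-C4 rises to a double bond, and C8 then has double bonds to both C4 and O6, the ketene unit of the product.

Every barrier is taken from the reactant at its lowest located minimum; a solvent model enters by single points alone, on the geometries optimised in the gas phase; every barrier here is an electronic energy at B3LYP-D3(BJ)/def2-SVP. For this step the calculation gives a barrier of 31.7 kcal/mol in a conductor-like polarizable continuum model of acetonitrile and of 32.9 kcal/mol in the SMD (solvation model based on density) continuum model of acetonitrile: the change of model shifts the barrier by +1.2 kcal/mol. With 368 steps of this class counted, the shifts centre on a median of +1.2 kcal/mol, with eight of ten inside +0.9 kcal/mol to +1.5 kcal/mol; this step is one of the counted; it lies within that span. Should a further step of the class come up, the barrier in the conductor-like model of acetonitrile plus 1.2 kcal/mol serves as the estimate of the one in the SMD model of acetonitrile; that estimate has a margin of 0.3 kcal/mol, the span's greatest distance from the median; no error of a continuum model is in that margin, only the spread of the shift. For the step at hand, 31.7 kcal/mol plus 1.2 kcal/mol gives 32.9 kcal/mol, the very value computed in the SMD model of acetonitrile, to the tenth; with nothing added the gap would be 1.2 kcal/mol.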